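What happens, bond by bond, when `C#[N+][CH2-]` reacts with `C=C[Se]C`?

Good question. Let us begin at the reactant end of the path, with only the drawn structures in front of us, and read the labels with care. The step as drawn is `[CH:1]#[N+:9][CH2-:2].C[Se][CH:5]=[CH2:7]>>C[Se][C@H:5]1[CH2:2][N:9]=[CH:1][CH2:7]1`.

The step drawn here, read from left to right, is a 1,3-dipolar cycloaddition of a nitrile ylide to an alkene.

Take the three-atom partner. C1 carries one hydrogen and is joined by a triple bond to N9, which has the formal positive charge. N9 is also joined to C2, a methylene end with the formal negative charge. Now take the other partner. C5 carries one hydrogen and the selenium atom, which has a methyl group of its own. C5 is joined by a double bond to C7, the terminal methylene carbon.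

Now look across the arrow. Two bonds form: C1-C7 and C2-C5. C7-C5 drops to a single bond, and C1-N9 drops from a triple to a double bond. The drawn product holds a five-membered ring of four carbons and one nitrogen. Go round that ring by the labels and you pass from C5 to C2, on to N9, then C1, then C7 and back to C5. The selenium stays on C5, and the drawn product has no formal charges.

The drawing tells us which atoms end up bonded. It is silent on energies, and for those we turn to the calculation. Here the level is B3LYP-D3(BJ)/def2-SVP in the gas phase, energies are told in electronic energy and a barrier is measured from the complex of the two partners, save where something else is named. We will also need a measure of the bonds themselves: charges are IAO charges and bond orders are Wiberg bond orders in the IAO basis.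

Where on the path does the transition state lie? 37% of the stretch of the path in which the bonds change lies before the transition state.

How high is it? The calculation finds a barrier that comes to 7.0 kcal/mol in electronic energy above the complex of the two partners at B3LYP-D3(BJ)/def2-SVP in the gas phase. Beside it stands a barrier that comes to 8.2 kcal/mol in electronic energy above the complex of the two partners at ωB97M-V/def2-TZVP//B3LYP-D3(BJ)/def2-SVP in the gas phase.

How far have the two forming bonds come at the transition state? The two forming bonds have made 25% of their change in bond order at the transition state, on average: by that measure (under 40% early, over 60% late) it is early; where it lies on the way, in per cent of the stretch, is another measure. Along the path the bonds change in one stage.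

Now look at the atom pairs themselves, C1 with C7 and C2 with C5: at 48% of the stretch of the path in which the bonds change, the electronic energy at B3LYP-D3(BJ)/def2-SVP in the gas phase is 5.1 kcal/mol above the complex of the two partners, with C1-C7 at 2.20 Å (bond order 0.43), C2-C5 at 2.43 Å (0.37).

Keep C1-C7 and C2-C5 in view: at 97% of that stretch the energy is -51.3 kcal/mol, with C1-C7 at 1.59 Å (bond order 0.97), C2-C5 at 1.83 Å (0.90).

At 97% of that stretch the path is not yet at its end: the energy there lies 15.1 kcal/mol above the minimum at the product end of the path. The step as a whole carries a -66.4 kcal/mol reaction energy in electronic energy between the minima at the two ends of the path at B3LYP-D3(BJ)/def2-SVP in the gas phase. This step's reaction energy is better taken from ωB97M-V/def2-TZVP, which on the same geometries gives -73.6 kcal/mol.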